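Two bonds define the step `CCC[C:4]#[N+:9][CH-:2]/[CH:10]=[CH:6]\[CH3:7]>>CCC/[CH:4]=[N:9]/[CH:2]=[CH:10]\[CH:6]=[CH2:7]`: H7-C4 forms and H7-C7 breaks. The step drawn here, read from left to right, is a [1,6] shift of hydrogen from a methyl group, cis to the dipole on the far carbon of the vinyl group, to the nitrile carbon of a C-vinyl nitrile ylide, giving a 2-azatriene. The migrating hydrogen H7 leaves the methyl carbon C7 at one end of the chain and arrives at C4, the carbon that bears the propyl group, and the chain between them runs through C6, C10, C2 and N9. In the same step the bonding along that chain is rewritten: C7-C6 rises to a double bond, C6-C10 drops to a single bond, and C10-C2 rises to a double bond. The drawn triple bond at C4 becomes a double bond. The reactant carries a formal positive charge on N9 and a formal negative charge on C2; the product carries no formal charges. How high is the saddle point that separates these two structures? How far does that height move from one kind of energy to the next, and from one level to another?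

Here the level is ωB97M-V/def2-TZVP//B3LYP-D3(BJ)/def2-SVP in the gas phase, energies are told in electronic energy and a barrier is measured from the reactant at its lowest located minimum, save where something else is named. For this saddle point, the calculation finds a barrier of 13.9 kcal/mol at ωB97M-V/def2-TZVP//B3LYP-D3(BJ)/def2-SVP in the gas phase, in electronic energy, above the reactant at its lowest located minimum. Zero-point energy is the vibrational energy that a molecule retains even in its lowest vibrational state. With this term included, the climb comes to a barrier of 12.0 kcal/mol at ωB97M-V/def2-TZVP//B3LYP-D3(BJ)/def2-SVP in the gas phase, in electronic energy with zero-point energy, above the reactant at its lowest located minimum. At B3LYP-D3(BJ)/def2-SVP in the gas phase, electronic energy with zero-point energy in place of electronic energy lowers the barrier, counted from the reactant at its lowest located minimum, by 1.9 kcal/mol. Enthalpy is the next kind of energy, and it places the climb at a barrier of 11.0 kcal/mol at ωB97M-V/def2-TZVP//B3LYP-D3(BJ)/def2-SVP in the gas phase, in enthalpy, above the reactant at its lowest located minimum. At B3LYP-D3(BJ)/def2-SVP in the gas phase, enthalpy in place of electronic energy lowers the barrier, counted from the reactant at its lowest located minimum, by 2.9 kcal/mol. Free energy comes next, with a barrier of 14.2 kcal/mol at ωB97M-V/def2-TZVP//B3LYP-D3(BJ)/def2-SVP in the gas phase, in free energy (harmonic, 1 atm), above the reactant at its lowest located minimum. At B3LYP-D3(BJ)/def2-SVP in the gas phase, free energy (harmonic, 1 atm) in place of electronic energy moves the barrier, counted from the reactant at its lowest located minimum, by 0.3 kcal/mol: the two values count as about the same. Treating the low modes after Grimme gives a barrier of 13.6 kcal/mol at ωB97M-V/def2-TZVP//B3LYP-D3(BJ)/def2-SVP in the gas phase, in free energy (low modes after Grimme, 1 atm), above the reactant at its lowest located minimum. At B3LYP-D3(BJ)/def2-SVP in the gas phase, free energy (low modes after Grimme, 1 atm) in place of electronic energy moves the barrier, counted from the reactant at its lowest located minimum, by 0.3 kcal/mol: the two values count as about the same. The last variation is the standard state, which gives a barrier of 14.2 kcal/mol at ωB97M-V/def2-TZVP//B3LYP-D3(BJ)/def2-SVP in the gas phase, in free energy (harmonic, 1 M), above the reactant at its lowest located minimum and, with the low modes treated after Grimme, a barrier of 13.6 kcal/mol at ωB97M-V/def2-TZVP//B3LYP-D3(BJ)/def2-SVP in the gas phase, in free energy (low modes after Grimme, 1 M), above the reactant at its lowest located minimum.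

The geometries stay as they are for the next comparison, and only the level of the energy evaluation varies. On the geometries optimised at B3LYP-D3(BJ)/def2-SVP, the saddle point's and those of the minima on both sides, the barrier in electronic energy above the reactant at its lowest located minimum in the gas phase comes to 11.6 kcal/mol at B3LYP-D3(BJ)/def2-SVP, 14.8 kcal/mol at M06-2X/def2-TZVP, 11.7 kcal/mol at ωB97X-D/def2-SVP, 13.4 kcal/mol at ωB97X-D/def2-TZVP and 13.9 kcal/mol at ωB97M-V/def2-TZVP. How far does each of these stand from the level of the geometries? First, set against B3LYP-D3(BJ)/def2-SVP, ωB97X-D/def2-SVP//B3LYP-D3(BJ)/def2-SVP moves the barrier, counted from the reactant at its lowest located minimum, by 0.1 kcal/mol: the two values count as about the same; both barriers are in electronic energy in the gas phase. Next, set against B3LYP-D3(BJ)/def2-SVP, ωB97X-D/def2-TZVP//B3LYP-D3(BJ)/def2-SVP raises the barrier, counted from the reactant at its lowest located minimum, by 1.8 kcal/mol; both barriers are in electronic energy in the gas phase. Finally, set against B3LYP-D3(BJ)/def2-SVP, M06-2X/def2-TZVP//B3LYP-D3(BJ)/def2-SVP raises the barrier, counted from the reactant at its lowest located minimum, by 3.2 kcal/mol; both barriers are in electronic energy in the gas phase.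

The path ends at `C=C/C=C\N=C\CCC`. The step has a reaction energy of -26.0 kcal/mol at ωB97M-V/def2-TZVP//B3LYP-D3(BJ)/def2-SVP in the gas phase, in electronic energy, between the minima at the two ends of the path. The geometry's own level gives a reaction energy of -22.3 kcal/mol at B3LYP-D3(BJ)/def2-SVP in the gas phase, in electronic energy, between the minima at the two ends of the path.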